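The ring of atoms in which the bonds change, for `O=S(=O)(c1ccccc1)[N:6]=[N+:8]=[N-:9].C/[CH:2]=[CH:1]\[N+](=O)[O-]>>C[C@@H:2]1[N:6](S(=O)(=O)c2ccccc2)[N:8]=[N:9][C@@H:1]1[N+](=O)[O-]`, has five members at the saddle point: N6, N8, N9, C1 and C2. As drawn, from left to right, this step is a 1,3-dipolar cycloaddition of an azide to an alkene. Getting the two molecules straight for my own later use. The azide is `[N-:9]=[N+:8]=[N:6]S(=O)(=O)c1ccccc1`. Its sulfur carries a phenyl ring, two doubly bonded oxygens and the azide chain, which is attached through N6. Along that chain N6 is double-bonded to N8 and N8 is double-bonded to N9, with a formal plus charge on N8 and a formal minus charge on N9. The alkene is `C/[CH:2]=[CH:1]\[N+](=O)[O-]`. Its double bond is C2-C1: C2 bears a methyl group and one hydrogen, and C1 bears the nitro group and one hydrogen. The nitro group has its own formal plus on nitrogen and formal minus on one oxygen, and none of its bonds changes as drawn. The same goes for the bonds at sulfur and within the phenyl ring.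

Now the pairing, which is worth writing down carefully. N6, the nitrogen on sulfur, bonds to C2, the methyl-bearing carbon: N6-C2 is a new bond. N9, the end nitrogen of the chain, bonds to C1, the nitro-bearing carbon: N9-C1 is the other new bond. C2-C1 drops to a single bond, and N6-N8 drops to a single bond. N8 and N9 are drawn doubly bonded on both sides of the arrow, and the right side shows neither with a formal charge. What is new in the product is a ring of five atoms, three nitrogens and two carbons, with the phenylsulfonyl group on N6, the methyl group on C2 and the nitro group on C1, and both ring carbons are drawn as stereocentres.

Both barriers count from the separated molecules, at B3LYP-D3(BJ)/def2-SVP in the gas phase, with geometries and harmonic frequencies of that level; in this class two molecules meet at the saddle point. Added here is the change in zero-point energy, the energy that a molecule's vibrations keep even at absolute zero. A correction of +1.4 kcal/mol leads from 11.7 kcal/mol in electronic energy to 13.1 kcal/mol with zero-point energy. 470 reactions of the class are counted: their median correction is +1.1 kcal/mol, and four of five run from +0.9 kcal/mol to +1.4 kcal/mol. Adding 1.1 kcal/mol to the electronic barrier of each of these reactions gave the one with zero-point energy to within 0.3 kcal/mol in at least four cases in five: the margin to keep. This reaction's own sum, 12.8 kcal/mol, misses the computed 13.1 kcal/mol by 0.3 kcal/mol: inside the margin.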